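At the reactant end of the path two molecules lie side by side: the aldehyde `[O:1]=[CH2:6]` and the amine `C[C:2](C)([NH2:8])[CH3:4]`. In the amine, C2 carries three methyl groups and the nitrogen N8; C4 is one of these methyl carbons, and H8 is one of the hydrogens on N8. In the aldehyde, O1 is doubly bonded to C6. The products are the alcohol `[OH:1][CH2:6][CH3:4]` and the imine `C[C:2](C)=[NH:8]`.

Reading reactants against products gives the list of changes. The methyl carbon leaves its quaternary neighbour: C4-C2 breaks. It is taken up by the carbonyl carbon: C6-C4 forms. The hydrogen is handed from nitrogen to oxygen: N8-H8 breaks and O1-H8 forms. Within the amine fragment C2-N8 rises to a double bond, and within the aldehyde fragment C6-O1 drops to a single bond. The reacting atoms O1, C6, C4, C2, N8 and H8 close a ring of six atoms at the transition state.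

Three things are open. Where along the path does the transition state lie? How high is it? Does the methyl group leave C2 while the hydrogen still sits on N8, or does the hydrogen move along with it?

Two conventions are needed: charges are IAO charges and bond orders are Wiberg bond orders in the IAO basis, and what follows is electronic energy at B3LYP-D3(BJ)/def2-SVP in the gas phase wherever nothing else is named, with each barrier counted from the complex of the two partners.

The top of the profile is the place to look at the methyl carbon between C2 and C6, and at H8 between N8 and O1. In the calculation, 49% into the stretch of the path in which the bonds change, the electronic energy at B3LYP-D3(BJ)/def2-SVP in the gas phase stands at 58.0 kcal/mol above the complex of the two partners; C6-C4 is 2.19 Å long (bond order 0.44), O1-H8 is 1.56 Å long (0.15), C4-C2 is 2.39 Å long (0.32), N8-H8 is 1.06 Å long (0.74). On the position of this point, judged by how far the bond changes have come, the transition state is early.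

The height of the saddle point is a barrier in electronic energy above the complex of the two partners at B3LYP-D3(BJ)/def2-SVP in the gas phase that comes to 58.0 kcal/mol. A single-point energy on the same geometry yields a barrier in electronic energy above the complex of the two partners at ωB97M-V/def2-TZVP//B3LYP-D3(BJ)/def2-SVP in the gas phase that comes to 65.7 kcal/mol.

Next comes the sequence of methyl departure and hydrogen departure. Here along the path C4-C2 changes before N8-H8. The midpoints of the two breaking bonds locate this on the path: C4-C2 is half changed at 38% of the stretch of the path in which the bonds change, and N8-H8 is half changed at 66% of that stretch.

What remains is the product end, where the question is how much contact the alcohol hydrogen keeps with the imine nitrogen and how the new carbon-carbon bond stands. There, 97% into the stretch of the path in which the bonds change, the electronic energy at B3LYP-D3(BJ)/def2-SVP in the gas phase stands at 11.8 kcal/mol above the complex of the two partners; C6-C4 is 1.61 Å long (bond order 0.99), O1-H8 is 0.99 Å long (0.69), C4-C2 is 2.70 Å long (0.01), N8-H8 is 1.55 Å long (0.19).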